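`F[C@@H:8]1[CH2:11][C@H:5]2[CH:10]=[CH:2][C@@H:3]1[CH:4]=[CH:1]2>>F[CH:8]=[CH2:11].[cH:5]1[cH:10][cH:2][cH:3][cH:4][cH:1]1`

`N#CC[C@@H:8]1[CH2:11][C@H:5]2[CH:10]=[CH:2][C@@H:3]1[CH:4]=[CH:1]2>>N#CC[CH:8]=[CH2:11].[cH:5]1[cH:10][cH:2][cH:3][cH:4][cH:1]1`

Taken from left to right as drawn, each of the two reactions is a retro-Diels-Alder loss of an alkene from a bicyclooctadiene to an arene.

The fluoro member and the cyanomethyl member share one carbon skeleton and one ring product. The left-hand side of each is a single bicyclooctadiene, whose bridgehead carbons C3 and C5 are linked by three bridges: C2 and C10, C4 and C1, and C8 and C11. The right-hand side of each is two molecules, benzene and an alkene. In both members, two bonds break, C5-C11 and C3-C8, and this detaches the C8 and C11 unit from the ring atoms. C8-C11 rises to a double bond, which forms the alkene. C5, C10, C2, C3, C4 and C1 make up the benzene ring. Within it, C5-C10, C5-C1, C2-C3 and C3-C4, drawn single on the left, gain double-bond character, while C10-C2 and C4-C1, drawn double on the left, become ring bonds of benzene. The one changed group stands on C8: a fluorine atom in the fluoro member, and in the cyanomethyl member a cyanomethyl group, attached through its methylene carbon, with the cyano group one carbon away from C8. On the left-hand side, the group sits on an atom of a breaking bond. On the right-hand side, it sits on a carbon of the new alkene double bond, and the benzene carries no group.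

Right-hand side less left-hand side, taken between the separate, relaxed molecules of the two sides: that is either member's reaction energy; what is compared throughout is the electronic reaction energy in the gas phase; which member has the lower, that is the more negative, reaction energy is said only for differences above 1.0 kcal/mol; the same structures, those optimised at B3LYP-D3(BJ)/def2-SVP, are used at both levels. For the reaction energy at M06-2X/def2-TZVP the calculation returns -1.6 kcal/mol for the fluoro member and -2.8 kcal/mol for the cyanomethyl member: a difference of 1.2 kcal/mol, and the cyanomethyl member lies lower. At ωB97M-V/def2-TZVP, 1.3 kcal/mol is computed as the reaction energy of the fluoro member, 0.6 kcal/mol as that of the cyanomethyl member: a difference of 0.7 kcal/mol, too close to call. The difference, the cyanomethyl member's reaction energy less the fluoro member's, is itself a reaction energy: that of a formal exchange, the cyanomethyl member's reaction run forwards and the fluoro member's run backwards. The step from M06-2X/def2-TZVP to ωB97M-V/def2-TZVP changes the reaction energy of the fluoro member by +2.9 kcal/mol and that of the cyanomethyl member by +3.4 kcal/mol: the difference goes from -1.2 kcal/mol to -0.7 kcal/mol, a change of 0.5 kcal/mol. For this class the count runs over 130 pairs, which draw on 110 reactions: a pair's difference changes by a median of 0.1 kcal/mol, against 3.3 kcal/mol for a reaction energy alone, both as sizes; in eight pairs out of ten the change is 0.5 kcal/mol or less; for the 66 pairs that can be ranked at M06-2X/def2-TZVP, the ranking at ωB97M-V/def2-TZVP is the same in 62, reversed in none and too close to call in 4; this pair was itself counted for the class. In the case of one more pair from this class, the difference at M06-2X/def2-TZVP serves as the estimate at ωB97M-V/def2-TZVP, to within 0.5 kcal/mol eight times out of ten; of the 66 ranked pairs the ranking survives in 62; for a single reaction energy the median shift is 3.3 kcal/mol: at least twice a difference's 0.1 kcal/mol; the accuracy of either level is not what these counts test. Held against that rule, this pair's difference changes by 0.5 kcal/mol, within the rule's 0.5 kcal/mol; the cyanomethyl member lies lower at M06-2X/def2-TZVP, while at ωB97M-V/def2-TZVP no lower member can be named.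

How often such an estimate holds was counted on some computed cases of the class; for further cases it may hold less often.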